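How high is the barrier of the step `Br[C:1]([CH:4]=[CH2:9])=[CH2:7].CSC1=CC(=O)[CH:2]=[CH:3]C1=O>>CSC1=CC(=O)[C@H:2]2[CH2:7][C:1](Br)=[CH:4][CH2:9][C@H:3]2C1=O`, and how does that number depend on the level of theory?

In the diene, C1 carries the bromine atom and is bonded to C4 and to the methylene end C7, while C4 is bonded to the methylene end C9. In the ring partner, C2 and C3 are joined by a double bond and each carries one hydrogen atom. Each of them stands next to a carbonyl group. The methylthio group sits on the other carbon-carbon double bond of that ring. Two bonds form, C9-C3 and C7-C2. C3-C2 drops to a single bond, C9-C4 and C1-C7 drop to single bonds, and C4-C1 rises to a double bond. At the transition state the reacting atoms form a ring of six atoms, and its shape is endo.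

As drawn, from left to right, this step is a Diels-Alder reaction.

The forecaster reasoned that both carbonyl groups would pull density from the ring. It reasoned that the methylthio group should change the barrier only modestly, since it is remote from C2 and C3. The forecaster thought that the bromine should deactivate the diene only slightly. For the reaction energy, the forecaster expected that turning two pi bonds into two sigma bonds should be strongly exothermic, and that partial loss of the ring's conjugation should trim this somewhat.

The setting, unless another is named: electronic energy, ωB97M-V/def2-TZVP//B3LYP-D3(BJ)/def2-SVP, the gas phase, with a barrier measured from the separated molecules. The calculation finds a barrier of 12.6 kcal/mol at ωB97M-V/def2-TZVP//B3LYP-D3(BJ)/def2-SVP in the gas phase, in electronic energy, above the separated molecules. The blind forecast of 16.0 kcal/mol for the barrier in electronic energy above the separated molecules at ωB97M-V/def2-TZVP//B3LYP-D3(BJ)/def2-SVP in the gas phase proved 3.4 kcal/mol too high.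

Now the level of theory. Keeping the structures of the saddle point and of the minima on both sides as B3LYP-D3(BJ)/def2-SVP gave them, the barrier in electronic energy above the separated molecules in the gas phase is 5.3 kcal/mol at B3LYP-D3(BJ)/def2-SVP, 5.2 kcal/mol at B3LYP-D3(BJ)/6-31G(d), 12.3 kcal/mol at M06-2X/def2-TZVP, 6.9 kcal/mol at PBE0-D3(BJ)/def2-TZVP and 12.6 kcal/mol at ωB97M-V/def2-TZVP. Each of these values can then be set against the level that supplied the geometries. Taking the basis set of the second entry, set against B3LYP-D3(BJ)/def2-SVP, B3LYP-D3(BJ)/6-31G(d)//B3LYP-D3(BJ)/def2-SVP moves the barrier, counted from the separated molecules, by 0.1 kcal/mol: the two values count as about the same; both barriers are in electronic energy in the gas phase. Next, set against B3LYP-D3(BJ)/def2-SVP, PBE0-D3(BJ)/def2-TZVP//B3LYP-D3(BJ)/def2-SVP raises the barrier, counted from the separated molecules, by 1.6 kcal/mol; both barriers are in electronic energy in the gas phase. Then, set against B3LYP-D3(BJ)/def2-SVP, M06-2X/def2-TZVP//B3LYP-D3(BJ)/def2-SVP raises the barrier, counted from the separated molecules, by 7.0 kcal/mol; both barriers are in electronic energy in the gas phase.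

That leaves where the step leads. The step has a reaction energy of -46.0 kcal/mol at ωB97M-V/def2-TZVP//B3LYP-D3(BJ)/def2-SVP in the gas phase, in electronic energy, between the separate, relaxed molecules of the two sides. The blind forecast of -34.0 kcal/mol for the reaction energy in electronic energy between the separate, relaxed molecules of the two sides at ωB97M-V/def2-TZVP//B3LYP-D3(BJ)/def2-SVP in the gas phase proved 12.0 kcal/mol too high. The path has a reaction energy of -40.7 kcal/mol at ωB97M-V/def2-TZVP//B3LYP-D3(BJ)/def2-SVP in the gas phase, in electronic energy, between the minima at the two ends of the path. The same path also has a reaction energy of -36.7 kcal/mol at B3LYP-D3(BJ)/def2-SVP in the gas phase, in electronic energy, between the minima at the two ends of the path.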